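`CO[C:8](=[CH2:4])[N-:9][N+:2]#[C:5]COC(C)=O`

One bond has to be made, C5-C4, and none has to be broken in the step as drawn: `CO[C:8](=[CH2:4])[N-:9][N+:2]#[C:5]COC(C)=O>>CO[C:8]1=[N:9][N:2]=[C:5](COC(C)=O)[CH2:4]1`. The drawing also rewrites the bonds around it: C8-C4 drops to a single bond, N9-C8 rises to a double bond, and the triple bond C5-N2 appears as a double bond in the product. The step drawn here, read from left to right, is a 1,5-electrocyclisation of an N-vinyl nitrile imine.

The new bond joins the methylene end C4, which is doubly bonded to C8, to C5, the carbon of the triple bond. C8 also bears the methoxy group and C5 the acetoxymethyl group, while the formal negative charge stands on N9 and the formal positive charge on N2. The product is a five-membered ring.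

This leaves several questions open. How does the path reach that ring, and how far has C5-C4 closed at the saddle point? Where do the bonds around it stand by then? Do the two carbons that meet exchange charge on the way?

On the first of these, the path runs in one stage. The saddle point on that path has a single imaginary frequency of 348i cm-1. Its geometry shows C5-C4 at 2.51 Å at the transition state, and the path ends with C5-C4 at 1.50 Å at the product end of the path.

To say how far each bond has come, the charges are IAO charges and the bond orders are of Wiberg's kind, in the IAO basis, at B3LYP-D3(BJ)/def2-SVP. The saddle point carries C5-C4 with a bond order of 0.29 at the transition state, and C5-C4 stands at 22% of its change in bond order. This is an early transition state. The neighbouring bonds there are C8-C4 with a bond order of 1.51 at the transition state, N9-C8 with a bond order of 1.23 and C5-N2 with a bond order of 2.02. Between the two nitrogens, drawn as a single bond on both sides, the calculation has N9-N2 with a bond order of 1.38.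

What of the charge on the two carbons? For the carbon of the triple bond, the optimised structures have C5 with a charge of -0.04 e at the reactant end of the path and C5 with a charge of 0.02 e at the transition state. The methylene end shows C4 with a charge of -0.41 e at the reactant end of the path and C4 with a charge of -0.40 e at the transition state.

How high is the climb to this saddle point, and where does the step end? For the energies, here the level is ωB97M-V/def2-TZVP//B3LYP-D3(BJ)/def2-SVP in the gas phase, energies are told in electronic energy with zero-point energy and a barrier is measured from the reactant at its lowest located minimum, save where something else is named. The calculation gives an 11.6 kcal/mol barrier at ωB97M-V/def2-TZVP//B3LYP-D3(BJ)/def2-SVP in the gas phase, in electronic energy with zero-point energy, above the reactant at its lowest located minimum. Does a continuum medium alter that picture? The barrier, counted from the reactant at its lowest located minimum, moves by 0.8 kcal/mol on the way from the gas phase into the SMD (solvation model based on density) continuum model of acetonitrile, at B3LYP-D3(BJ)/def2-SVP, in electronic energy: the two values count as about the same. The finished ring lies at the end of the path, with a reaction energy of -54.2 kcal/mol at ωB97M-V/def2-TZVP//B3LYP-D3(BJ)/def2-SVP in the gas phase, in electronic energy with zero-point energy, between the reactant and the product, each at its lowest located minimum.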